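What has to be known first? The reaction as drawn is `[Cl:7][C:2][Cl:9].C1CC1[SiH3:8]>>C1CC1[SiH2:8][CH:2]([Cl:7])[Cl:9]`. Partner A is `[Cl:7][C:2][Cl:9]`, which bears C2, Cl7 and Cl9, and partner B is `[SiH3:8]C1CC1`, which bears H8 and Si8. Where do the frontier orbitals of each partner lie? The calculation places the HOMO of partner A at -7.1 eV at B3LYP-D3(BJ)/def2-SVP and the LUMO of partner A at -3.4 eV at B3LYP-D3(BJ)/def2-SVP. Across from these stand the HOMO of partner B at -8.0 eV at B3LYP-D3(BJ)/def2-SVP and the LUMO of partner B at 1.1 eV at B3LYP-D3(BJ)/def2-SVP. Which pairing of a filled orbital with an empty one has the narrower gap? The gap from the HOMO of partner A to the LUMO of partner B at B3LYP-D3(BJ)/def2-SVP, 8.2 eV, is larger than the gap from the HOMO of partner B to the LUMO of partner A at B3LYP-D3(BJ)/def2-SVP, 4.6 eV.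

The step drawn here, read from left to right, is an insertion of a singlet carbene into the Si-H bond of a hydrosilane.

What must change in the structures? Two bonds form, C2-Si8 and C2-H8, and one breaks, Si8-H8. Partner B carries a three-membered carbon ring. That ring stands on Si8, while Cl7 and Cl9 stand on C2. Is this one event along the path, or several? The path has a single stage.

How long are the three bonds at the saddle point? The optimised structure has lengths of 2.30 Å for C2-Si8 and 1.94 Å for C2-H8 and 1.54 Å for Si8-H8 at the transition state, with a single imaginary frequency of 226i cm-1. Against that stands Si8-H8 measuring 1.50 Å at the reactant end of the path. Lengths alone leave open how far each bond has come, and that calls for a definition. The bond orders are of Wiberg's kind, in the IAO basis and the charges are IAO charges, at B3LYP-D3(BJ)/def2-SVP. C2-Si8 has made 38% of its change in bond order at the transition state; C2-H8 has made 23% of its change in bond order; Si8-H8 has made 25% of its change in bond order. Si8-H8 and C2-H8 are about equally far along at the transition state. Where does that place the saddle point between the two ends? The three forming and breaking bonds have made 29% of their change in bond order on average at the transition state, and this is an early transition state.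

Which partner gives electrons on the way there? Partner B has given up 0.08 e of charge at the transition state, and partner A has taken up 0.08 e of charge at the transition state.

Now the energies, and their convention must come first. The level is ωB97M-V/def2-TZVP//B3LYP-D3(BJ)/def2-SVP in the gas phase, the energies are given in electronic energy and a barrier is counted from the complex of the two partners, unless something else is named. What does it cost to bend each partner into shape? The electronic distortion energy of partner A at B3LYP-D3(BJ)/def2-SVP in the gas phase, 0.1 kcal/mol, is smaller than that of partner B, 4.4 kcal/mol. What do the bent partners get back from each other? The calculation finds an electronic interaction energy of -5.6 kcal/mol between the two distorted partners at the transition state at B3LYP-D3(BJ)/def2-SVP in the gas phase.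

How high is the barrier, and how much can one functional be trusted on it? Keeping the structures of the saddle point and of the minima on both sides as B3LYP-D3(BJ)/def2-SVP gave them, the barrier in electronic energy above the complex of the two partners in the gas phase is 3.0 kcal/mol at B3LYP-D3(BJ)/def2-SVP, 3.7 kcal/mol at M06-2X/def2-TZVP, 0.4 kcal/mol at PBE0-D3(BJ)/def2-TZVP, 4.8 kcal/mol at ωB97X-D/def2-SVP and 4.3 kcal/mol at ωB97M-V/def2-TZVP. Where does the step end? The path closes with a reaction energy of -77.3 kcal/mol between the minima at the two ends of the path, in electronic energy at ωB97M-V/def2-TZVP//B3LYP-D3(BJ)/def2-SVP in the gas phase.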